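Two substituents sit on the reacting atoms of the step `Fc1ccc([C:3]#[N+:5][O-:4])cc1.CCO[C:7]#[CH:9]>>CCO[c:7]1[c:3](-c2ccc(F)cc2)[n:5][o:4][cH:9]1`: a para-fluorophenyl group on C3, and an ethoxy group on C7. C3 is triply bonded to N5, which carries the formal positive charge and is joined to O4, the atom with the formal negative charge. In the second molecule, C7 is triply bonded to C9, a terminal carbon that bears one hydrogen and no other group. As drawn, from left to right, this step is a 1,3-dipolar cycloaddition of a nitrile oxide to an alkyne. Two bonds form, C3-C7 and O4-C9, and in the drawn product the aryl and ethoxy groups stand on neighbouring ring carbons, while C9 keeps its hydrogen and is now bonded to O4. At the saddle point, the reacting atoms C3, N5, O4, C9 and C7 form a ring of five atoms.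

The saddle point and the minima on both sides were optimised at B3LYP-D3(BJ)/def2-SVP, and every other level discussed below is a single point on those structures. How high does the saddle point lie, what reaction energy stands beside it, and how far do these numbers differ from level to level? Unless something else is named, barriers are counted from the separated molecules and given in electronic energy, in the gas phase, at B3LYP-D3(BJ)/def2-SVP. The calculation finds a barrier that comes to 11.4 kcal/mol above the separated molecules, in electronic energy at B3LYP-D3(BJ)/def2-SVP in the gas phase. Beside it stands a reaction energy of -84.7 kcal/mol between the separate, relaxed molecules of the two sides, in electronic energy at B3LYP-D3(BJ)/def2-SVP in the gas phase.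

The first comparison keeps the basis set of the geometry's own level. For the same structures, the step has a barrier that comes to 17.5 kcal/mol above the separated molecules, in electronic energy at B3LYP/def2-SVP//B3LYP-D3(BJ)/def2-SVP in the gas phase. Its companion is a reaction energy of -78.7 kcal/mol between the separate, relaxed molecules of the two sides, in electronic energy at B3LYP/def2-SVP//B3LYP-D3(BJ)/def2-SVP in the gas phase. Set against B3LYP-D3(BJ)/def2-SVP, B3LYP/def2-SVP//B3LYP-D3(BJ)/def2-SVP raises the barrier, counted from the separated molecules, by 6.1 kcal/mol; both barriers are in electronic energy in the gas phase.

A different functional on that basis set comes next. Here the step has a barrier that comes to 11.9 kcal/mol above the separated molecules, in electronic energy at PBE0-D3(BJ)/def2-SVP//B3LYP-D3(BJ)/def2-SVP in the gas phase. Its companion is a reaction energy of -92.1 kcal/mol between the separate, relaxed molecules of the two sides, in electronic energy at PBE0-D3(BJ)/def2-SVP//B3LYP-D3(BJ)/def2-SVP in the gas phase. Set against B3LYP-D3(BJ)/def2-SVP, PBE0-D3(BJ)/def2-SVP//B3LYP-D3(BJ)/def2-SVP moves the barrier, counted from the separated molecules, by 0.5 kcal/mol: the two values count as about the same; both barriers are in electronic energy in the gas phase.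

The next level exchanges the basis set alone and keeps the functional of the geometry's own level. On the same geometries, the step has a barrier that comes to 9.5 kcal/mol above the separated molecules, in electronic energy at B3LYP-D3(BJ)/6-31G(d)//B3LYP-D3(BJ)/def2-SVP in the gas phase. With it comes a reaction energy of -88.4 kcal/mol between the separate, relaxed molecules of the two sides, in electronic energy at B3LYP-D3(BJ)/6-31G(d)//B3LYP-D3(BJ)/def2-SVP in the gas phase. Set against B3LYP-D3(BJ)/def2-SVP, B3LYP-D3(BJ)/6-31G(d)//B3LYP-D3(BJ)/def2-SVP lowers the barrier, counted from the separated molecules, by 1.9 kcal/mol; both barriers are in electronic energy in the gas phase.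

The last two levels each bring another functional and another basis set than the geometry's own level. The first of the two assigns the step a barrier that comes to 15.9 kcal/mol above the separated molecules, in electronic energy at ωB97M-V/def2-TZVP//B3LYP-D3(BJ)/def2-SVP in the gas phase. Its companion is a reaction energy of -87.5 kcal/mol between the separate, relaxed molecules of the two sides, in electronic energy at ωB97M-V/def2-TZVP//B3LYP-D3(BJ)/def2-SVP in the gas phase. Set against B3LYP-D3(BJ)/def2-SVP, ωB97M-V/def2-TZVP//B3LYP-D3(BJ)/def2-SVP raises the barrier, counted from the separated molecules, by 4.5 kcal/mol; both barriers are in electronic energy in the gas phase. The second assigns the step a barrier that comes to 18.7 kcal/mol above the separated molecules, in electronic energy at ωB97X-D/def2-TZVP//B3LYP-D3(BJ)/def2-SVP in the gas phase. Its companion is a reaction energy of -84.1 kcal/mol between the separate, relaxed molecules of the two sides, in electronic energy at ωB97X-D/def2-TZVP//B3LYP-D3(BJ)/def2-SVP in the gas phase. Set against B3LYP-D3(BJ)/def2-SVP, ωB97X-D/def2-TZVP//B3LYP-D3(BJ)/def2-SVP raises the barrier, counted from the separated molecules, by 7.3 kcal/mol; both barriers are in electronic energy in the gas phase.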